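Let us start with what the drawing shows. The diene `C[C:2]1=[CH:6][CH:5]=[CH:4]C1` is a five-membered ring: C2 and C4 are the ends of its diene unit, C6 and C5 lie between them, and one methylene carbon closes the ring. C2 carries a methyl group, C4 only a hydrogen. The partner `N#C[C:9]#[C:7]C#N` is an alkyne, and each of its carbons, C9 and C7, bears a cyano group. In the product `C[C@@:2]12C[C@@H:4]([CH:5]=[CH:6]1)[C:7](C#N)=[C:9]2C#N` C2-C9 and C4-C7 are new bonds. C2-C6 and C5-C4 each drop to a single bond, C6-C5 rises to a double bond, and the triple bond of the alkyne is drawn as a double bond between the two cyano-bearing carbons. The reacting atoms form a ring of six atoms at the saddle point.

Before any number goes on the board, we recall how a forecaster argued from these structures alone. The forecaster reasoned that the ring already keeps the diene ends in the arrangement needed for bonding, so that no conformational price should be paid. It reasoned that the two cyano groups would lower the empty orbital of the alkyne, so a small gap to the diene and a low barrier were expected. The forecaster thought an alkyne would react somewhat less readily than an alkene, and it expected the cyano groups to make up for much of that. For the reaction energy, the forecaster argued that two new carbon-carbon sigma bonds should outweigh whatever the bicyclic frame costs.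

Now we need an energy scale: what follows is electronic energy at ωB97M-V/def2-TZVP on geometries from B3LYP-D3(BJ)/def2-SVP in the gas phase wherever nothing else is named, with each barrier counted from the separated molecules. On the whiteboard we write an 8.3 kcal/mol barrier in electronic energy above the separated molecules at ωB97M-V/def2-TZVP//B3LYP-D3(BJ)/def2-SVP in the gas phase. The blind forecast of 10.0 kcal/mol for the barrier in electronic energy above the separated molecules at ωB97M-V/def2-TZVP//B3LYP-D3(BJ)/def2-SVP in the gas phase was 1.7 kcal/mol too high, which counts as a hit. On the other side of the saddle point we find a reaction energy in electronic energy between the separate, relaxed molecules of the two sides at ωB97M-V/def2-TZVP//B3LYP-D3(BJ)/def2-SVP in the gas phase that comes to -45.6 kcal/mol. As to that quantity, the blind forecast of -40.0 kcal/mol for the reaction energy in electronic energy between the separate, relaxed molecules of the two sides at ωB97M-V/def2-TZVP//B3LYP-D3(BJ)/def2-SVP in the gas phase was 5.6 kcal/mol too high.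

The same saddle point can be quoted in other kinds of energy, and we walk through them in turn. With the vibrational ground level included, going from electronic energy to electronic energy with zero-point energy at B3LYP-D3(BJ)/def2-SVP in the gas phase raises the barrier, counted from the separated molecules, by 1.2 kcal/mol. Next, going from electronic energy to enthalpy at B3LYP-D3(BJ)/def2-SVP in the gas phase moves the barrier, counted from the separated molecules, by 0.6 kcal/mol, which counts as about the same. The free energy of activation is the difference in free energy between the saddle point and the starting molecules, the quantity that enters the exponent of a rate expression. For it, going from electronic energy to free energy (harmonic, 1 atm) at B3LYP-D3(BJ)/def2-SVP in the gas phase raises the barrier, counted from the separated molecules, by 12.2 kcal/mol. The calculation then yields a 20.6 kcal/mol barrier in free energy (harmonic, 1 atm) above the separated molecules at ωB97M-V/def2-TZVP//B3LYP-D3(BJ)/def2-SVP in the gas phase. With the other treatment of the soft vibrations we get a 21.0 kcal/mol barrier in free energy (low modes after Grimme, 1 atm) above the separated molecules at ωB97M-V/def2-TZVP//B3LYP-D3(BJ)/def2-SVP in the gas phase. What remains is the standard state, and there we arrive at an 18.7 kcal/mol barrier in free energy (harmonic, 1 M) above the separated molecules at ωB97M-V/def2-TZVP//B3LYP-D3(BJ)/def2-SVP in the gas phase.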